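`C[C:3](=[CH2:8])[CH-:6][N+:5](C(F)(F)F)=[CH2:1]>>C[C:3]1=[CH:6][N:5](C(F)(F)F)[CH2:1][CH2:8]1`

`C[C:3](=[CH2:8])[CH-:6][N+:5](c1ccc(C#N)cc1)=[CH2:1]>>C[C:3]1=[CH:6][N:5](c2ccc(C#N)cc2)[CH2:1][CH2:8]1`

Read from left to right, both reactions drawn here are of one class: each is a 1,5-electrocyclisation of a C-vinyl azomethine ylide.

Both reactions start from the same open chain of atoms, running C1, N5, C6, C3, C8, and in both a methyl group sits on C3. C1 and C8 are the two methylene ends of that chain. C1 is double-bonded to N5, which carries the formal plus charge; C6 has one hydrogen and carries the formal minus charge; C3 is double-bonded to C8. The two ends of the chain meet: C1-C8 forms, and no bond breaks. In the same step N5-C1 drops to a single bond, C3-C8 drops to a single bond, and C6-C3 rises to a double bond. Both formal charges are gone from the drawn products. The one group that changes sits on N5. In the trifluoromethyl member N5 bears a trifluoromethyl group, attached through its carbon; in the 4-cyanophenyl member N5 bears a benzene ring, attached at the ring carbon opposite the cyano group. N5 is directly bonded to C1, one of the two atoms of the new bond. Each product is a five-membered ring holding one nitrogen and one carbon-carbon double bond, with its member's group still on the nitrogen and the methyl group on the double bond.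

Every barrier below is an electronic energy in the gas phase; the two barriers have the same kind of zero: the reactant at its lowest located minimum; both levels use one set of geometries, optimised at B3LYP-D3(BJ)/def2-SVP; which barrier is the lower is said only for gaps over 1.0 kcal/mol.

At B3LYP/def2-SVP the calculation gives 6.2 kcal/mol for the trifluoromethyl member and 7.9 kcal/mol for the 4-cyanophenyl member: the trifluoromethyl member has the lower barrier, by 1.7 kcal/mol.

At B3LYP-D3(BJ)/def2-SVP the barrier is 5.8 kcal/mol for the trifluoromethyl member and 7.4 kcal/mol for the 4-cyanophenyl member: the trifluoromethyl member has the lower barrier, by 1.6 kcal/mol.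

Going from B3LYP/def2-SVP to B3LYP-D3(BJ)/def2-SVP, the barrier of the trifluoromethyl member moves by -0.4 kcal/mol, that of the 4-cyanophenyl member by -0.5 kcal/mol; the gap between the two, counted as the 4-cyanophenyl member's barrier less the trifluoromethyl member's, changes from +1.7 kcal/mol to +1.6 kcal/mol, by 0.1 kcal/mol.

Over 141 counted pairs, made of 99 reactions of this class, the same change of level moves a barrier by 0.3 kcal/mol in the median and a pair's gap by 0.1 kcal/mol, sizes without sign; eight of ten gaps move by 0.6 kcal/mol or less; the order that is called at B3LYP/def2-SVP, in 76 pairs, stands at B3LYP-D3(BJ)/def2-SVP in 69, is turned round in none and is too close to call in 7; this pair is one of those counted.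

Should a further pair of this class come up, the gap at B3LYP/def2-SVP stands for the gap at B3LYP-D3(BJ)/def2-SVP, give or take 0.6 kcal/mol in eight cases of ten; the barriers themselves move at least twice as far: 0.3 kcal/mol in the median against 0.1 kcal/mol; the 0.6 kcal/mol comes from the spread of the gaps' moves and says nothing of the error of either level.

With 0.1 kcal/mol, the move of this pair's gap lies within the allowance of 0.6 kcal/mol; the pair's order holds: the trifluoromethyl member has the lower barrier at B3LYP/def2-SVP and at B3LYP-D3(BJ)/def2-SVP.

How often such an estimate holds was counted on some computed cases of the class; for further cases it may hold less often.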